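`[CH2:2]=[O+:6][O-:8].COC(=O)CC[OH:9]>>COC(=O)CC[O:9][CH2:2][O:6][OH:8]`

`[CH2:2]=[O+:6][O-:8].Fc1ccccc1C[OH:9]>>Fc1ccccc1C[O:9][CH2:2][O:6][OH:8]`

The pair shown is made of two reactions of a single class: each time, from left to right as drawn, an addition of the O-H bond of a single water or alcohol molecule across a carbonyl oxide, computed in the gas phase.

The (methoxycarbonyl)methyl member and the 2-fluorophenyl member share one left-hand molecule, the carbonyl oxide: its methylene carbon C2 is double-bonded to O6, which bears a formal positive charge, and O6 is singly bonded to O8, which bears a formal negative charge. Beside it stands an alcohol in each member, with its hydroxyl group made up of O9 and H9. The right-hand side is a single neutral molecule, an open chain that runs from the alcohol's methylene carbon through O9, C2 and O6 to O8, and ends in H9. Two bonds are new on the right-hand side, C2-O9 and O8-H9, and O9-H9 is lost. C2-O6 drops to a single bond, and the formal charges on O6 and O8 are gone. The changed group is the substituent on the methylene carbon that bears O9: a (methoxycarbonyl)methyl group in the one member, a 2-fluorophenyl group in the other. On both sides of each reaction, that methylene carbon stands between the group and O9, so the group sits further off, on no atom whose bonds change and next to none.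

Gas phase and electronic energy are common to the four reaction energies; reactants and products keep the structures optimised at B3LYP-D3(BJ)/def2-SVP, at whichever level their energy is computed; two reaction energies within 1.0 kcal/mol of each other are too close to call; otherwise the more negative one is named as the lower; both reaction energies are defined alike: the difference between the separate, relaxed molecules of the two sides, with the left-hand side subtracted.

At B3LYP-D3(BJ)/def2-SVP the reaction energy of the (methoxycarbonyl)methyl member is -55.3 kcal/mol and that of the 2-fluorophenyl member -55.8 kcal/mol; the two differ by 0.5 kcal/mol: too close to call.

The reaction energies at ωB97M-V/def2-TZVP are -54.5 kcal/mol (the (methoxycarbonyl)methyl member) and -55.7 kcal/mol (the 2-fluorophenyl member); the 2-fluorophenyl member's reaction energy is the lower of the two, by 1.2 kcal/mol.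

The difference, the 2-fluorophenyl member's reaction energy less the (methoxycarbonyl)methyl member's, is what a formal exchange would cost or give: the 2-fluorophenyl member's reaction forwards together with the (methoxycarbonyl)methyl member's backwards.

From B3LYP-D3(BJ)/def2-SVP to ωB97M-V/def2-TZVP, +0.8 kcal/mol is the shift of the (methoxycarbonyl)methyl member's reaction energy and +0.1 kcal/mol that of the 2-fluorophenyl member's; with its sign, the difference is -0.5 kcal/mol before and -1.2 kcal/mol after the change, 0.7 kcal/mol apart.

From 119 reactions of this class 156 pairs were formed and counted: a reaction energy shifts by 1.4 kcal/mol in the median, a difference by 1.1 kcal/mol (sizes only); eight in ten differences change by 1.8 kcal/mol at most; of 99 pairs with a lower member at B3LYP-D3(BJ)/def2-SVP, that member is still the lower at ωB97M-V/def2-TZVP in 85, the other one in 1, and the call is too close in 13; this pair was itself counted for the class.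

On a further pair from this class, take the difference as it stands at B3LYP-D3(BJ)/def2-SVP and use that value at ωB97M-V/def2-TZVP: eight pairs out of ten stay within 1.8 kcal/mol; the lower member stays the lower in 85 of 99 pairs that can be ranked; a difference changes by 1.1 kcal/mol in the median, a reaction energy on its own shifts by 1.4 kcal/mol: more, though not twice as much; whether either level is right in itself, these counts do not say.

In this pair the difference changes by 0.7 kcal/mol, within the rule's 1.8 kcal/mol; at B3LYP-D3(BJ)/def2-SVP no lower member can be named, while at ωB97M-V/def2-TZVP the 2-fluorophenyl member lies lower.

How often such an estimate holds was counted on some computed cases of the class; for further cases it may hold less often.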